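A forecaster seeing `C[CH:8](C)[CH2:2][O:3][C:5](C(F)(F)F)=[O:6]>>C[C:8](C)=[CH2:2].FC(F)(F)[C:5](=[O:3])[OH:6]` would think first of a ring of atoms running through H8, C8, C2, O3, C5 and O6. The step drawn here, read from left to right, is an ester pyrolysis (syn elimination of an acid from a carboxylic or carbonic ester).

What can be read from the drawing alone? C8 carries two methyl groups and H8, C2 is the methylene carbon bound to O3, and the trifluoromethyl group stands on C5. H8-O6 forms, and both H8-C8 and C2-O3 break.

What would decide the height of the climb? The forecaster reasoned that the trifluoromethyl group should make the departing carboxyl fragment a good leaving group. It also reasoned that the methyl groups should ease any positive charge gathering at C8 and C2. H8 should come away easily from that tertiary carbon, the forecaster argued. Both effects were expected to push the barrier down.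

And the hydrogen in transit? The forecaster thought that the trifluoromethyl group should make O6 a weak base. The transfer of H8 should then trail a little, and H8 should stay somewhat closer to C8 than to O6. The forecaster judged that breaking and forming should stand at comparable stages, and it concluded that the transition state should be central.

The sceptic's first question is whether the path contains anything between its two ends. The path runs in one stage.

Next, what is the distance from H8 to C8? The path starts from an H8-C8 distance of 1.10 Å at the reactant end of the path, and the optimised saddle point shows an H8-C8 distance of 1.26 Å at the transition state. The forecast of 1.30 Å for H8-C8 was 0.04 Å too long, which counts as a hit.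

The same hydrogen has a partner on the other side, and its distance needs a reference. The finished bond has an H8-O6 distance of 0.99 Å at the product end of the path, and the path passes through an H8-O6 distance of 1.39 Å at the transition state. The forecast of 1.32 Å for H8-O6 was 0.07 Å too short, which counts as a hit.

One bond remains to be measured. For the carbon-oxygen bond, the structures give a C2-O3 distance of 1.44 Å at the reactant end of the path and then a C2-O3 distance of 2.08 Å at the transition state.

Distances need a second measure beside them, and that measure needs its terms: charges are IAO charges and bond orders are Wiberg bond orders in the IAO basis, at B3LYP-D3(BJ)/def2-SVP. The two bonds to the migrating hydrogen show a bond order of 0.30 for H8-O6 at the transition state and a bond order of 0.50 for H8-C8. The bond order of H8-C8 at the transition state, 0.50, is larger than that of C2-O3, 0.32.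

How far has each bond travelled between its two ends? H8-O6 has made 39% of its change in bond order at the transition state, and H8-C8 has made 47% of its change in bond order. C2-O3 has made 64% of its change in bond order. At the transition state, C2-O3 is further along than H8-O6. On average the three forming and breaking bonds stand at 50% of their change in bond order at the transition state. On the look of the saddle point, the blind forecast that the transition state would be central holds: the transition state is central.

What remains is the energy, and its terms must come before any figure: barriers are counted from the minimum at the reactant end of the path; unless something else is named they are given in electronic energy, in the gas phase, at ωB97M-V/def2-TZVP//B3LYP-D3(BJ)/def2-SVP. What separates the two ends of the path? The calculation gives a reaction energy in electronic energy between the minima at the two ends of the path at ωB97M-V/def2-TZVP//B3LYP-D3(BJ)/def2-SVP in the gas phase that comes to 9.5 kcal/mol.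

Does a surrounding medium matter for the climb? Going from the gas phase to a conductor-like polarizable continuum model of toluene at B3LYP-D3(BJ)/def2-SVP, in electronic energy, lowers the barrier, counted from the reactant at its lowest located minimum, by 1.2 kcal/mol. Going from the gas phase to the SMD (solvation model based on density) continuum model of acetonitrile at B3LYP-D3(BJ)/def2-SVP, in electronic energy, lowers the barrier, counted from the reactant at its lowest located minimum, by 2.2 kcal/mol.

How much does the height depend on the method, and where does it finally stand? The barrier in electronic energy above the minimum at the reactant end of the path in the gas phase, always with the saddle point and the minima on both sides as optimised at B3LYP-D3(BJ)/def2-SVP, comes to 48.0 kcal/mol at B3LYP-D3(BJ)/def2-SVP, 50.4 kcal/mol at PBE0-D3(BJ)/def2-SVP, 48.6 kcal/mol at PBE0-D3(BJ)/def2-TZVP, 53.0 kcal/mol at ωB97X-D/def2-SVP and 51.4 kcal/mol at ωB97M-V/def2-TZVP. The blind forecast of 41.0 kcal/mol for the barrier in electronic energy above the minimum at the reactant end of the path at ωB97M-V/def2-TZVP//B3LYP-D3(BJ)/def2-SVP in the gas phase was 10.4 kcal/mol too low.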